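What the forecaster could see was the drawn reaction and the bonds that change in it; what it could not see was any number from the calculation. The reaction as drawn is `[Cl:7][C:1][Cl:2].O=C(C(F)(F)F)[C:9]#[C:3]c1ccccc1>>O=C(C(F)(F)F)[C:9]1=[C:3](c2ccccc2)[C@:1]1([Cl:7])[Cl:2]`. The step drawn here, read from left to right, is an addition of a singlet carbene to an alkyne (a cyclopropene forms). Partner A is `[Cl:7][C:1][Cl:2]`, which bears C1, Cl2 and Cl7, and partner B is `O=C([C:9]#[C:3]c1ccccc1)C(F)(F)F`, which bears C3 and C9. C1 carries the two chlorine atoms, and it keeps both of them in the product. C9 and C3 are the two ends of the triple bond. C9 bears the trifluoroacetyl group and C3 bears a phenyl ring. Two bonds form, C1-C9 and C1-C3. In the product C9 and C3 are joined by a double bond, and C1, C3 and C9 make up a three-membered ring.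

The forecaster pictured the carbene as electrophilic, with its empty p orbital reaching for the filled pi system of the alkyne. It reasoned that the carbene lone pair would donate back into the alkyne pi-star orbital only later, as the geometry tightened. The forecaster argued that the trifluoroacetyl group on C9 would pull density out of the triple bond and that this would raise the barrier. The forecaster also thought that the stiffness of the triple bond would add to that barrier. Against that, the forecaster reasoned that the phenyl group on C3 could stabilize positive charge developing at C3. It concluded that the carbene should bond to C9 ahead of C3 so that the partial cation would sit on the benzylic carbon. The forecaster also thought that the trifluoroacetyl group on C9 could tolerate the electron density fed back by the lone pair. The transition state should therefore have C1-C9 as the shorter of the two forming bonds and C1-C3 as the longer. The forecaster judged that a strongly exothermic step driven by a reactive carbene should reach its transition state early. It thought that the alkyne would be barely bent at that point and that the triple bond would be only slightly lengthened. The forecaster concluded that the barrier above the complex of the two partners would be set by the deactivating acyl group and the rigid alkyne.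

Turning to the computed path, the path has a single stage, and its saddle point has a single imaginary frequency of 239i cm-1. Of the stretching of the two forming bonds in the imaginary mode, C1-C3 makes up 77%. The finished ring has C1-C9 at 1.46 Å at the product end of the path and C1-C3 at 1.47 Å. On the way there, the saddle point has C1-C9 at 2.63 Å at the transition state. The forecast of 2.05 Å for C1-C9 was 0.58 Å too short. The other forming bond stands as C1-C3 at 2.27 Å. The forecast of 2.55 Å for C1-C3 was 0.28 Å too long.

By bond order is meant the Wiberg bond order in the IAO basis, by charge the IAO charge, at B3LYP-D3(BJ)/def2-SVP. The two new contacts appear as C1-C9 with a bond order of 0.16 at the transition state and C1-C3 with a bond order of 0.22. The link between the alkyne carbons appears as C9-C3 with a bond order of 2.42. The carbene centre shows Cl7-C1 with a bond order of 1.27 and C1-Cl2 with a bond order of 1.25. The calculation assigns the pair of forming bonds a synchronicity of 0.81 at the transition state. C1-C9 has made 15% of its change in bond order at the transition state, and C1-C3 has made 21% of its change in bond order. The two forming bonds have made 18% of their change in bond order on average. The blind forecast that the transition state would be early holds: this is an early transition state.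

Between the frontier orbitals of the two partners, the gap from the HOMO of partner A to the LUMO of partner B at B3LYP-D3(BJ)/def2-SVP, 4.3 eV, is larger than the gap from the HOMO of partner B to the LUMO of partner A at B3LYP-D3(BJ)/def2-SVP, 3.9 eV. Partner B has given up 0.03 e of charge at the transition state, and partner A has taken up 0.03 e of charge at the transition state.

Energy is the last question. Barriers are counted from the complex of the two partners; unless something else is named they are given in electronic energy, in the gas phase, at ωB97M-V/def2-TZVP//B3LYP-D3(BJ)/def2-SVP. The electronic distortion energy of partner A at B3LYP-D3(BJ)/def2-SVP in the gas phase, 0.1 kcal/mol, is smaller than that of partner B, 4.1 kcal/mol. The two distorted partners meet with an electronic interaction energy of -6.7 kcal/mol between the two distorted partners at the transition state at B3LYP-D3(BJ)/def2-SVP in the gas phase. Over the whole step the calculation gives a reaction energy of -64.1 kcal/mol in electronic energy between the minima at the two ends of the path at ωB97M-V/def2-TZVP//B3LYP-D3(BJ)/def2-SVP in the gas phase. The climb to the saddle point comes out as a 6.3 kcal/mol barrier in electronic energy above the complex of the two partners at ωB97M-V/def2-TZVP//B3LYP-D3(BJ)/def2-SVP in the gas phase. The blind forecast of 9.0 kcal/mol for the barrier in electronic energy above the complex of the two partners at ωB97M-V/def2-TZVP//B3LYP-D3(BJ)/def2-SVP in the gas phase was 2.7 kcal/mol too high.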